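Reading the groups at the reacting atoms straight off the drawing: `[cH:10]1[cH:6][cH:8][n:1][n:5][cH:4]1.O=C(C(F)(F)F)[CH:3]=[CH2:7]>>O=C(C(F)(F)F)[C@H:3]1[C@H:4]2[CH:10]=[CH:6][C@H:8]([N:1]=[N:5]2)[CH2:7]1`.

The step drawn here, read from left to right, is a Diels-Alder reaction of an azine with an alkene.

The azine is pyridazine, a six-membered ring with its two nitrogens, N1 and N5, bonded to each other. Its reacting carbons are C4 and C8, and each carries one hydrogen. C4 has N5 and C10 as ring neighbours; C8 has N1 and C6, so a ring nitrogen sits right beside each reacting carbon. The alkene partner is a vinyl ketone. C3 carries one hydrogen and the carbonyl group, the carbonyl carbon also bears a trifluoromethyl group, and C7 is the methylene end. On the product side there is one molecule, and the new bonds are C8-C7 and C4-C3. No pair of atoms bonded on the left comes apart on the right: the losses are in bond order alone. C7-C3 drops to a single bond, and so do C8-N1, N5-C4, C6-C8 and C10-C4. N1-N5 and C10-C6 each rise to a double bond. The product is bicyclic, with C4 and C8 as bridgeheads linked by three two-atom bridges: N5 and N1, C10 and C6, C3 and C7.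

Only the level of the energy changes: the geometries are those of B3LYP-D3(BJ)/def2-SVP; electronic energies in the gas phase are used throughout; a reaction energy is the difference between the separate, relaxed molecules of the two sides. From B3LYP/def2-SVP to B3LYP-D3(BJ)/def2-SVP this step's reaction energy goes from 0.4 kcal/mol to -8.7 kcal/mol; the shift is -9.1 kcal/mol; the reaction energy's sign turns between the two levels. In this class, with 586 steps counted, the same change of level shifts the reaction energy by -10.4 kcal/mol in the median, by -12.3 kcal/mol to -8.6 kcal/mol in eight of ten; among those counted, this step lies inside that span. With a further step of this class in hand, the class's rule gives its reaction energy at B3LYP-D3(BJ)/def2-SVP as the one at B3LYP/def2-SVP less 10.4 kcal/mol, with a margin of 1.9 kcal/mol, that span's farthest reach from its median; the margin tells how well the one level can stand in for the other in this class, not how accurate either is. Applied to this step, the rule turns 0.4 kcal/mol into -10.0 kcal/mol (less 10.4 kcal/mol); the value computed at B3LYP-D3(BJ)/def2-SVP is -8.7 kcal/mol; 1.3 kcal/mol apart, inside the margin.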